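`O=C1CC[N+:1](=[CH2:7])[N-:8]1.CC[C:6]#[C:4]C>>CC[C:6]1=[C:4](C)[N:8]2C(=O)CC[N:1]2[CH2:7]1`

`O=C1CC[N+:1](=[CH2:7])[N-:8]1.CO[C:6]#[C:4]C>>CO[C:6]1=[C:4](C)[N:8]2C(=O)CC[N:1]2[CH2:7]1`

The two reactions shown share their class: either one, taken from left to right as drawn, is a 1,3-dipolar cycloaddition of an azomethine imine to an alkyne.

One change between the two: the ethyl member has an ethyl group on C6 of the alkyne, and the methoxy member has a methoxy group there, bound through its oxygen. Left-hand side of each: the azomethine imine plus that alkyne. The azomethine imine is a five-membered ring holding a carbonyl group. In it, N1 carries the positive charge and a double bond to the methylene carbon C7, while its ring neighbour N8 carries the negative charge and is bonded to the carbonyl carbon. In the alkyne, C6 is triple-bonded to C4, and C4 bears a methyl group. Right-hand side of each: one neutral product, two five-membered rings sharing a nitrogen-nitrogen bond. Two bonds are new, in both members: C7-C6 and N8-C4. C7-N1 drops to a single bond, C6-C4 drops to a double bond, and the formal charges on N1 and N8 are gone. No bond breaks outright. The changed group stands directly on C6 on both sides, so it is on an atom whose bonds change: an alkyne carbon on the left, and on the right a ring carbon bonded to C7 and double-bonded to C4.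

Right-hand side less left-hand side, taken between the separate, relaxed molecules of the two sides: that is either member's reaction energy; lower means more negative or less positive, and a lower member is named only where the two differ by more than 1.0 kcal/mol; only the kind of energy changes; level and medium stay B3LYP-D3(BJ)/def2-SVP and the gas phase; the same structures, optimised at B3LYP-D3(BJ)/def2-SVP, are used for both kinds of energy, and the harmonic frequencies come from that level; zero-point correction means adding, for each molecule, the energy that its harmonic vibrations keep at absolute zero.

In electronic energy, -59.8 kcal/mol is computed as the reaction energy of the ethyl member, -65.7 kcal/mol as that of the methoxy member, so that the methoxy member lies 5.9 kcal/mol lower.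

The ethyl member's reaction energy in the zero-point-corrected energy amounts to -55.4 kcal/mol, the methoxy member's to -61.4 kcal/mol, so that the methoxy member lies 6.0 kcal/mol lower.

The methoxy member's reaction energy less the ethyl member's equals the energy of an exchange on paper, in which the methoxy member's reaction runs forwards and the ethyl member's backwards.

From electronic energy to the zero-point-corrected energy, +4.4 kcal/mol is the shift of the ethyl member's reaction energy and +4.3 kcal/mol that of the methoxy member's; the difference was -5.9 kcal/mol and becomes -6.0 kcal/mol: a change of 0.1 kcal/mol.

The count for this class covers 263 pairs built from 257 reactions: 0.1 kcal/mol is the median size of a difference's change, 4.4 kcal/mol that of a reaction energy's shift; in eight pairs out of ten the change is 0.3 kcal/mol or less; a lower member can be named in electronic energy in 197 pairs: in the zero-point-corrected energy the same member is lower in 194, the other in none, and the call is too close in 3; this pair was itself counted for the class.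

Looking ahead to the next pair of this class, take the difference in the zero-point-corrected energy to be its value in electronic energy: within 0.3 kcal/mol of that value eight times out of ten; the ranking is kept in 194 of 197 ranked pairs; for a single reaction energy the median shift is 4.4 kcal/mol: at least twice a difference's 0.1 kcal/mol; the 0.3 kcal/mol reflects how the differences scatter, not how accurate the harmonic treatment is.

Held against that rule, this pair's difference changes by 0.1 kcal/mol, within the rule's 0.3 kcal/mol; the methoxy member stays the lower member, in electronic energy and in the zero-point-corrected energy.

How often such an estimate holds was counted on some computed cases of the class; for further cases it may hold less often.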